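`C/[N:7]=[CH:5]/[CH:9]=[CH:1]\[O:4][C:6](=O)c1cc(F)cc(F)c1`

Notes to self, reading the drawing first. N7 carries a methyl group and sits in a double bond to C5. C5 links through C9 and C1 to O4. O4 is tied to C6, the carbonyl carbon, and C6 also bears an aryl ring with two fluorine atoms. The step as drawn: `C/[N:7]=[CH:5]/[CH:9]=[CH:1]\[O:4][C:6](=O)c1cc(F)cc(F)c1>>C[N:7](/[CH:5]=[CH:9]\[CH:1]=[O:4])[C:6](=O)c1cc(F)cc(F)c1`. The step drawn here, read from left to right, is a 1,5-shift of an acyl group from oxygen to nitrogen. N7-C6 forms and O4-C6 breaks. Along the chain, C5-C9 rises to a double bond, C1-O4 rises to a double bond, N7-C5 drops to a single bond and C9-C1 drops to a single bond.

The forecaster reasoned that the lone pair on N7 should reach C6 through a cycle of N7, C5, C9, C1, O4 and C6. It expected the two fluorine atoms to make C6 more electrophilic. It also expected O4 to be a good leaving group, with its electron pair flowing into the chain. The forecaster judged N7 only a moderate nucleophile, and it expected some cost from the cyclic geometry. The barrier should then be neither small nor extreme. The forecaster pictured N7-C6 forming first and O4-C6 breaking only afterward, and it expected a path in two stages through a single saddle. The forecaster argued that the nucleophilic approach should govern the barrier, and it expected a transition state in a central position along the way.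

Now the path itself, point by point. What follows is electronic energy at B3LYP-D3(BJ)/def2-SVP in the gas phase wherever nothing else is named, with each barrier counted from the minimum at the reactant end of the path. The bond orders are of Wiberg's kind, in the IAO basis and the charges are IAO charges. For the pair N7-C6 and O4-C6, 1% into the stretch of the path in which the bonds change, the electronic energy at B3LYP-D3(BJ)/def2-SVP in the gas phase stands at 2.2 kcal/mol above the minimum at the reactant end of the path; N7-C6 is 2.38 Å long (bond order 0.09), O4-C6 is 1.39 Å long (0.94).

Where does the transition state lie? The transition state lies at 34% of the stretch of the path in which the bonds change. The blind forecast that the transition state would be central does not hold: the two forming and breaking bonds have made 36% of their change in bond order at the transition state, on average: by that measure (under 40% early, over 60% late) it is early; where it lies on the way, in per cent of the stretch, is another measure.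

How high is the saddle point? The calculation gives a barrier in electronic energy above the minimum at the reactant end of the path at ωB97M-V/def2-TZVP//B3LYP-D3(BJ)/def2-SVP in the gas phase that comes to 9.1 kcal/mol, beside a barrier in electronic energy above the minimum at the reactant end of the path at B3LYP-D3(BJ)/def2-SVP in the gas phase that comes to 7.7 kcal/mol. The blind forecast of 24.0 kcal/mol for the barrier in electronic energy above the minimum at the reactant end of the path at B3LYP-D3(BJ)/def2-SVP in the gas phase was 16.3 kcal/mol too high.

Do N7-C6 and O4-C6 change together or one after the other? The blind forecast that N7-C6 would change before O4-C6 along the path has the numbers leaning its way: they put N7-C6 ahead, though not by enough on every measure for a firm call. For the two bonds themselves, N7-C6 is half changed at 37% of the stretch of the path in which the bonds change, and O4-C6 is half changed at 46% of that stretch.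

As for the profile, the blind forecast that the path would run in two stages does not hold: the path has a single stage.

Back at N7 and O4, 99% into the stretch of the path in which the bonds change, the electronic energy at B3LYP-D3(BJ)/def2-SVP in the gas phase stands at 3.5 kcal/mol below the minimum at the reactant end of the path; N7-C6 is 1.45 Å long (bond order 0.95), O4-C6 is 2.49 Å long (0.05). At 99% of that stretch the path is not yet at its end: the energy there lies 2.0 kcal/mol above the minimum at the product end of the path. The step comes with a -5.5 kcal/mol reaction energy in electronic energy between the minima at the two ends of the path at B3LYP-D3(BJ)/def2-SVP in the gas phase.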